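Which groups sit on the reacting atoms? You can read them off the reaction as drawn: `[H]/[N:4]=[C:8](\N)N[O:3][C:1](=O)O>>N[C@:8]1([NH:4][C:1](=O)O)N[O:3]1`.

A class here gathers steps in which the same bonds change; in this step a carbon-nitrogen bond forms, a carbon-oxygen bond forms, a carbon-oxygen bond breaks and a carbon-nitrogen double bond becomes a single bond; its fellow members are steps that start from one molecule, from a public data set, recomputed here. The class takes in which changing bonds share an atom and leaves out all else in a structure; in size the members go up to 9 non-hydrogen atoms.

Start at C8. It bears an amino group, a double bond to N4, and a single bond to a further nitrogen. N4 carries one hydrogen. That further nitrogen leads on to O3, and O3 is the link to C1. What sits on C1? A doubly bonded oxygen and a hydroxyl group. You can trace the chain from N4 through C8, the further nitrogen and O3 to C1.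

Now, which bonds change between these atoms? N4 gains C1: the new bond C1-N4 forms, and C1-O3 breaks. On the other side, C8-O3 forms and C8-N4 drops to a single bond. At the saddle point, C1, N4, C8 and O3 form a ring of four atoms.

And the product? What is new in it is a three-membered ring made of C8, O3 and the further nitrogen. C8 now bears the amino group, N4, O3 and that ring nitrogen. N4 bears C8, C1 and its hydrogen, and C1 keeps its two oxygens beside N4.

Electronic energies in the gas phase, barriers from the minimum at the reactant end of the path; both levels on geometries from B3LYP-D3(BJ)/def2-SVP. This step's barrier reads 53.0 kcal/mol at B3LYP/def2-SVP and 52.1 kcal/mol at B3LYP-D3(BJ)/def2-SVP, a move by -0.9 kcal/mol. Eight of ten of the 74 steps of its class computed alike show a move between -1.6 kcal/mol and +0.2 kcal/mol, with a median of -0.4 kcal/mol: this step lies inside that span. In the median the class hardly moves, by -0.4 kcal/mol: what matters is the allowance; take the barrier at B3LYP/def2-SVP of a next step computed alike and add the median of its class; the barrier at B3LYP-D3(BJ)/def2-SVP should lie within 1.2 kcal/mol of that: the sum lay that near in eight of ten or more of the steps counted. Left as it stands, this step's 53.0 kcal/mol at B3LYP/def2-SVP lies 0.9 kcal/mol from its barrier at B3LYP-D3(BJ)/def2-SVP; with the median added the sum reads 52.6 kcal/mol and misses by 0.5 kcal/mol: within the allowance. This step is one of the 74 steps counted.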